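Let's put the step on the board: `C[N+:3](C)([CH2:8][CH3:7])[CH-:2]C#N>>[CH2:7]=[CH2:8].C[N:3](C)[CH2:2]C#N`. Reading the drawing, C2 carries the formal negative charge and the cyano group, and it sits directly on N3, the positive nitrogen, which also bears two methyl groups and the ethyl chain C7-C8. H7-C2 forms, H7-C7 breaks, C8-N3 breaks, and C7-C8 rises to a double bond. What leaves is ethylene, `C=C`, beside the neutral amine `C[N:3](C)[CH2:2]C#N`. Now we swap one group. The second member is `[CH3:7][CH2:8][N+:3](C)(C)[CH-:2][c:9]1ccc(Cl)cc1`, where a 4-chlorophenyl ring, joined through C9, stands on C2 in place of the cyano group. The change sits right on an atom that gains a bond, and the ethyl end stays as drawn in both.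

What would we look for from the structures alone? The forecaster reasoned that the barrier would be set by how strongly the carbanion wants the proton. The forecaster reasoned that the cyano group would spread the negative charge very effectively and leave a weakly basic reactant. The forecaster expected weaker stabilization from the 4-chlorophenyl ring, and it reasoned that this stronger base should react at less cost. The forecaster expected the 4-chlorophenyl member to have the lower barrier, and it guessed a figure for the gap.

What follows is electronic energy at ωB97M-V/def2-TZVP on geometries from B3LYP-D3(BJ)/def2-SVP in the gas phase wherever nothing else is named, with each barrier counted from the reactant at its lowest located minimum. The blind forecast that the 4-chlorophenyl member would have the lower barrier holds: the barrier in electronic energy above the reactant at its lowest located minimum at ωB97M-V/def2-TZVP//B3LYP-D3(BJ)/def2-SVP in the gas phase for the 4-chlorophenyl member, 18.7 kcal/mol, is lower than that for the cyano member, 26.0 kcal/mol. As for the size of the gap, the blind forecast of 6.0 kcal/mol for the gap by which the 4-chlorophenyl member would lie below the other, both barriers taken in electronic energy above the reactant at its lowest located minimum at ωB97M-V/def2-TZVP//B3LYP-D3(BJ)/def2-SVP in the gas phase, came out 1.3 kcal/mol too small, which counts as a hit. Stated from one member to the other, the barrier in electronic energy above the reactant at its lowest located minimum at ωB97M-V/def2-TZVP//B3LYP-D3(BJ)/def2-SVP in the gas phase of the 4-chlorophenyl member lies 7.3 kcal/mol below that of the cyano member. Beside that we can write a second pair of barriers: the barrier in electronic energy above the reactant at its lowest located minimum at B3LYP-D3(BJ)/def2-SVP in the gas phase for the cyano member, 15.5 kcal/mol, is higher than that for the 4-chlorophenyl member, 8.8 kcal/mol.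

Now the two transition states, one bond at a time. Bond orders are Wiberg bond orders in the IAO basis and charges are IAO charges, at B3LYP-D3(BJ)/def2-SVP. We begin at C2, where the group sits, and the bond to ask about is H7-C2. H7-C2 at the transition state of the cyano member, 1.60 Å, is shorter than that bond at the transition state of the 4-chlorophenyl member, 1.69 Å. The other end of the moving hydrogen is H7-C7, and each member has its own pair of distances: H7-C7 at the transition state of the cyano member, 1.25 Å, is shorter than H7-C2, 1.60 Å, and H7-C2 at the transition state of the 4-chlorophenyl member, 1.69 Å, is longer than H7-C7, 1.22 Å. Then comes the bond to nitrogen: C8-N3 at the transition state of the cyano member, 2.19 Å, is shorter than that bond at the transition state of the 4-chlorophenyl member, 2.24 Å.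

How evenly do the bonds change? At the transition state of the cyano member, H7-C7 and H7-C2 are about equally far along, and C8-N3 is further along than H7-C2 at the transition state of the cyano member. At the transition state of the 4-chlorophenyl member, H7-C7 and H7-C2 are about equally far along, and at the transition state of the 4-chlorophenyl member, H7-C2 is less advanced than C8-N3. Along the path, the transition state of the cyano member is central, and the transition state of the 4-chlorophenyl member is early.

Now the charges. The charge on C2 at the transition state of the cyano member, -0.25 e, is more negative than that at the transition state of the 4-chlorophenyl member, -0.19 e, and the charge on C8 at the transition state of the 4-chlorophenyl member, -0.28 e, is more negative than that at the transition state of the cyano member, -0.25 e. The two members are about the same in the charge on H7, the charge on C7 and the charge on N3, all at the transition state.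

Where does the step end? The reaction energy in electronic energy between the separate, relaxed molecules of the two sides at ωB97M-V/def2-TZVP//B3LYP-D3(BJ)/def2-SVP in the gas phase for the cyano member, -14.8 kcal/mol, is higher than that for the 4-chlorophenyl member, -28.4 kcal/mol.

Does the H7-C2 distance at the transition state go along with the barrier here?

In this pair the lower barrier in electronic energy above the reactant at its lowest located minimum at ωB97M-V/def2-TZVP//B3LYP-D3(BJ)/def2-SVP in the gas phase goes with the longer H7-C2 distance at the transition state.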